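`C[O:1][C:3](=O)[CH:6]=[CH2:7]`

Let us start with the ring of four atoms that the reacting atoms form at the transition state, O1, C3, C7 and C6, and write the reaction next to it: `C[O:1][C:3](=O)[CH:6]=[CH2:7]>>C[O:1][CH:6]1[C:3](=O)[CH2:7]1`.

On the left we have an ester. The methoxy oxygen O1 is bonded to the carbonyl carbon C3, C3 is joined to C6, and C6 carries the double bond to C7, the methylene end. On the right, O1 is bonded to C6 and C7 is bonded to C3, so C3, C6 and C7 make up a three-membered ring, with the carbonyl group still at C3 and the methyl group still on O1.

Now we read around the ring of four atoms, edge by edge. C3-C7 forms. C6-O1 forms. C3-O1 breaks. C6-C7 drops to a single bond. In words, the methoxy group moves from one carbon to its neighbour, and the methylene end closes onto the carbonyl carbon.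

What is open? How high is the climb on this path? Where along the stretch of bond change does the transition state lie? And do the bonds change together or one after the other, and if one after the other, in which sequence?

Two conventions go on the board. The level is B3LYP-D3(BJ)/def2-SVP in the gas phase and the energies are given in electronic energy, unless something else is named; a barrier is counted from the minimum at the reactant end of the path. Charges are IAO charges and bond orders are Wiberg bond orders in the IAO basis.

We look at the ring near the start of the stretch, at the two distances where bonds must form and at the one bond that must break. On the ring of four atoms, at 2% of the stretch of the path in which the bonds change the electronic energy at B3LYP-D3(BJ)/def2-SVP in the gas phase is 24.9 kcal/mol above the minimum at the reactant end of the path, with C3-C7 at 2.46 Å (bond order 0.02), C6-O1 at 2.24 Å (0.04), C3-O1 at 1.48 Å (0.89).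

The next place to look at in the ring is the top of the climb. Where does it lie? The transition state comes at 54% of the stretch of the path in which the bonds change, and judged by how far the bond changes have come, the transition state is central. In the ring at that spot, at 54% of the stretch of the path in which the bonds change the electronic energy at B3LYP-D3(BJ)/def2-SVP in the gas phase is 86.1 kcal/mol above the minimum at the reactant end of the path, with C3-C7 at 2.33 Å (bond order 0.19), C6-O1 at 1.75 Å (0.46), C3-O1 at 2.21 Å (0.19).

How high is that top? We write up a barrier in electronic energy above the minimum at the reactant end of the path at B3LYP-D3(BJ)/def2-SVP in the gas phase that comes to 86.1 kcal/mol, and right beside it a barrier in electronic energy above the minimum at the reactant end of the path at ωB97M-V/def2-TZVP//B3LYP-D3(BJ)/def2-SVP in the gas phase that comes to 86.5 kcal/mol.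

Now the sequence among the bonds that form or break. Along the path C6-O1 lags behind C3-O1, and along the path C3-C7 lags behind C6-O1. Each bond has its own mark on the stretch: C3-O1 reaches half of its change at 26% of the stretch of the path in which the bonds change; C6-O1 reaches half of its change at 56% of that stretch; C3-C7 reaches half of its change at 75% of that stretch. And how many stages does this take? Along the path the bonds change in one stage.

Past the top, we return to the same three distances and their bond orders. On the ring of four atoms once more, at 99% of the stretch of the path in which the bonds change the electronic energy at B3LYP-D3(BJ)/def2-SVP in the gas phase is 52.3 kcal/mol above the minimum at the reactant end of the path, with C3-C7 at 1.69 Å (bond order 0.85), C6-O1 at 1.38 Å (0.97), C3-O1 at 2.47 Å (0.06).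

The point at 99% of that stretch is not the path's end: its energy stands 12.9 kcal/mol above the minimum at the product end of the path. The calculation gives a reaction energy of 39.4 kcal/mol in electronic energy between the minima at the two ends of the path at B3LYP-D3(BJ)/def2-SVP in the gas phase.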